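Straight from the drawing, `FC(F)(F)S[C:8]([O:9][CH2:5][CH:2]=[CH2:7])=[S:3]>>FC(F)(F)S[C:8](=[O:9])[S:3][CH2:7][CH:2]=[CH2:5]`: C8 carries a sulfur that bears the trifluoromethyl group, and it has a double bond to S3 and a single bond to O9. O9 holds the allyl part through C5, a methylene carbon. C2 in the middle has one hydrogen and no other group, and C7 is the methylene end of the allyl double bond. The reactant is a dithiocarbonate with the allyl part on oxygen. Note to self: one step is drawn here. In that step S3-C7 forms and O9-C5 breaks. S3, C8, O9, C5, C2 and C7 are the reacting atoms, and at the saddle point they form a ring of six atoms, chair-shaped. The allyl double bond shifts: C2-C7 drops to a single bond and C5-C2 rises to a double bond. At the other side of the ring, S3-C8 drops to a single bond and C8-O9 rises to a double bond. The product is a dithiocarbonate again, now with a carbonyl at C8 between two sulfurs. C7 bears S3, and C5 is the new methylene end.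

A card (a summary in numbers, counted over reactions of one class) of this reaction's class rests on 33 reactions that we have computed ourselves; each is, as drawn, a [3,3] rearrangement of an O-allylic thiono compound to the S-allylic thiolo compound, drawn as one step; without exception they start from an O-allyl S-methyl xanthate or an O-allyl N,N-dimethylthionocarbamate with a group on the middle carbon of the allyl part, or an O-allyl thionoester or xanthate whose allyl part bears no group; of each the card counts the path that passes through a chair-shaped saddle point. The setting: electronic energy, ωB97M-V/def2-TZVP//B3LYP-D3(BJ)/def2-SVP, the gas phase; a barrier is measured from the minimum at the reactant end of the path. Eight of ten barriers of the card lie between 19.8 kcal/mol and 27.2 kcal/mol; the median is 24.8 kcal/mol. The card checks itself: one member is left out and estimated by the median of the rest, and so each in turn; the mean miss is 2.9 kcal/mol, and for 55% of the members the estimate comes within two kcal/mol. Left out in its turn, this reaction is given 24.7 kcal/mol. This reaction's calculated barrier is 27.1 kcal/mol. Against the card's middle eight tenths this barrier lies at the span's upper edge, within 0.1 kcal/mol of that end. The estimate is 2.4 kcal/mol too low; this miss is about as large as the card's mean error, 2.9 kcal/mol. At the saddle point, for S3-C7 eight of ten of the card's reactions have 2.57 Å to 2.71 Å, the card estimates 2.64 Å, and the calculation gives 2.71 Å; for O9-C5 eight of ten of the card's reactions have 1.90 Å to 1.92 Å, the card estimates 1.91 Å, and the calculation gives 1.90 Å.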